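Student: What happens when these two molecules meet, and how high is the barrier?

Tutor: Let's begin with the groups on the reacting atoms in `CC(=O)[C:3]#[N+:2][O-:9].C1CC[C:1](=[S:7])CC1>>CC(=O)[C:3]1=[N:2][O:9][C:1]2(CCCCC2)[S:7]1`. Partner A is `CC(=O)[C:3]#[N+:2][O-:9]`, which bears N2, C3 and O9, and partner B is `[S:7]=[C:1]1CCCCC1`, which bears C1 and S7. An acetyl group sits on C3, and C3 is triple-bonded to N2. N2 carries a formal positive charge and is singly bonded to O9, which carries a formal negative charge. C1 belongs to a six-membered carbon ring and is double-bonded to S7, and its two ring neighbours are methylene groups.

The step drawn here, read from left to right, is a 1,3-dipolar cycloaddition of a nitrile oxide to a thiocarbonyl group.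

Two bonds form, C3-S7 and O9-C1, and a five-membered ring closes through C3, N2, O9, C1 and S7. In the drawn product, C3-N2 drops to a double bond and S7-C1 drops to a single bond.

Now we can ask what the path looks like. Do these changes come in one stage or in several? Along the path the bonds change in one stage.

How long are the new bonds at the saddle point? The optimised structure has 2.46 Å for C3-S7 and 2.35 Å for O9-C1 at the transition state. The closed ring has C3-S7 at 1.78 Å at the product end of the path and O9-C1 at 1.45 Å.

How far has each forming bond come, then? By bond order is meant the Wiberg bond order in the IAO basis, by charge the IAO charge, at B3LYP-D3(BJ)/def2-SVP. C3-S7 has made 26% of its change in bond order at the transition state, and O9-C1 has made 22% of its change in bond order. On average the two forming bonds stand at 24% of their change in bond order. The transition state is early.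

Which pair of frontier orbitals lies closer in energy? The gap from the HOMO of partner B to the LUMO of partner A at B3LYP-D3(BJ)/def2-SVP, 3.4 eV, is smaller than the gap from the HOMO of partner A to the LUMO of partner B at B3LYP-D3(BJ)/def2-SVP, 5.8 eV.

Next come the energies. Barriers are counted from the complex of the two partners; unless something else is named they are given in electronic energy, in the gas phase, at ωB97M-V/def2-TZVP//B3LYP-D3(BJ)/def2-SVP.

What does it cost to bend each partner into shape? The electronic distortion energy of partner B at B3LYP-D3(BJ)/def2-SVP in the gas phase, 2.7 kcal/mol, is smaller than that of partner A, 12.4 kcal/mol. Once bent, the partners meet with an electronic interaction energy of -16.1 kcal/mol between the two distorted partners at the transition state at B3LYP-D3(BJ)/def2-SVP in the gas phase.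

How high is the barrier itself? The calculation gives a 9.6 kcal/mol barrier in electronic energy above the complex of the two partners at ωB97M-V/def2-TZVP//B3LYP-D3(BJ)/def2-SVP in the gas phase.

And where does the step end? It ends with a -40.7 kcal/mol reaction energy in electronic energy between the minima at the two ends of the path at ωB97M-V/def2-TZVP//B3LYP-D3(BJ)/def2-SVP in the gas phase.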